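In the alkene `FC(F)(F)[C:8]1=[CH:2]CCCC1`, C8 carries the trifluoromethyl group and C2, its partner across the double bond, carries one hydrogen. Both atoms belong to a six-membered ring, and each has a methylene group of that ring next to it. In `[CH:3]#[N+:9][CH2-:1]`, C3 carries one hydrogen and is triply bonded to N9, which bears the formal positive charge, while C1 is a methylene end with the formal negative charge. The whole step is drawn as `[CH:3]#[N+:9][CH2-:1].FC(F)(F)[C:8]1=[CH:2]CCCC1>>FC(F)(F)[C@@:8]12CCCC[C@@H:2]1[CH:3]=[N:9][CH2:1]2`.

The step drawn here, read from left to right, is a 1,3-dipolar cycloaddition of a nitrile ylide to an alkene.

Which bonds change as drawn? C3-C2 forms, C1-C8 forms, C2-C8 drops to a single bond, and C3-N9 drops to a double bond. The product keeps the six-membered ring and has a new five-membered ring of C8, C2, C3, N9 and C1. The two rings share C8 and C2, and the trifluoromethyl group stays on C8.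

How high is the saddle point of this step, and what energy lies between its two sides? The saddle point and the minima on both sides were optimised at B3LYP-D3(BJ)/def2-SVP in the gas phase. The setting, unless another is named: electronic energy, B3LYP-D3(BJ)/def2-SVP, the gas phase, with a barrier measured from the separated molecules. For the climb, the calculation finds a 5.5 kcal/mol barrier above the separated molecules, in electronic energy at B3LYP-D3(BJ)/def2-SVP in the gas phase. Across the whole step it has a reaction energy of -69.8 kcal/mol between the separate, relaxed molecules of the two sides, in electronic energy at B3LYP-D3(BJ)/def2-SVP in the gas phase.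

What comes out with another basis set on those same geometries? Each structure now gets a single point. The climb comes out as a 4.1 kcal/mol barrier above the separated molecules, in electronic energy at B3LYP-D3(BJ)/6-31G(d)//B3LYP-D3(BJ)/def2-SVP in the gas phase. For the two sides of the step, this single point has a reaction energy of -72.8 kcal/mol between the separate, relaxed molecules of the two sides, in electronic energy at B3LYP-D3(BJ)/6-31G(d)//B3LYP-D3(BJ)/def2-SVP in the gas phase. How large is the shift in the barrier? With B3LYP-D3(BJ)/def2-SVP as the reference, B3LYP-D3(BJ)/6-31G(d)//B3LYP-D3(BJ)/def2-SVP gives a barrier, counted from the separated molecules, that is 1.4 kcal/mol lower, in electronic energy in the gas phase.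

What then of another functional, again on the same geometries? Each structure again gets a single point. The climb stands at an 8.9 kcal/mol barrier above the separated molecules, in electronic energy at M06-2X/def2-TZVP//B3LYP-D3(BJ)/def2-SVP in the gas phase. Between the two sides, the calculation has a reaction energy of -71.4 kcal/mol between the separate, relaxed molecules of the two sides, in electronic energy at M06-2X/def2-TZVP//B3LYP-D3(BJ)/def2-SVP in the gas phase. And the shift in the barrier for this level? With B3LYP-D3(BJ)/def2-SVP as the reference, M06-2X/def2-TZVP//B3LYP-D3(BJ)/def2-SVP gives a barrier, counted from the separated molecules, that is 3.4 kcal/mol higher, in electronic energy in the gas phase.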